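Take the drawing: `C[N-:9][N+:3]#[C:8]C(F)(F)F.C1CC[C:6](=[O:2])C1>>C[N:9]1[N:3]=[C:8](C(F)(F)F)[O:2][C:6]12CCCC2`. On the left, a trifluoromethyl group sits on C8 of the nitrile imine and a methyl group sits on N9, with N3 between these two atoms. N9 carries a formal minus charge and N3 a formal plus charge, and a triple bond joins N3 to C8. The partner is cyclopentanone: C6 is its carbonyl carbon, with a ring methylene group on either side, and O2 is its carbonyl oxygen. As drawn, from left to right, this step is a 1,3-dipolar cycloaddition of a nitrile imine to a carbonyl group. On the right stands one neutral molecule with no formal charges. Two bonds are new: C8-O2 forms between the carbonyl oxygen and the carbon bearing the trifluoromethyl group, and N9-C6 forms between the methylated nitrogen and the carbonyl carbon. O2-C6 drops to a single bond, and C8-N3 is drawn as a double bond on the product side. No pair of atoms bonded on the left is parted on the right. The new ring holds five atoms: one oxygen, two nitrogens and two carbons. The product is a spiro compound, in which the new ring and the cyclopentane ring share one atom. That atom is C6, which now carries O2, N9 and two ring methylene carbons. All energies are electronic energies in the gas phase; reaction energies are differences between the separate, relaxed molecules of the two sides; one set of geometries, optimised at B3LYP-D3(BJ)/def2-SVP, serves both levels. For this step the calculation gives a reaction energy of -50.0 kcal/mol at B3LYP-D3(BJ)/def2-SVP and of -55.3 kcal/mol at ωB97M-V/def2-TZVP: the reaction energy shifts by -5.3 kcal/mol. For this class (67 counted steps), the median shift is -5.9 kcal/mol and eight of ten fall between -7.6 kcal/mol and -4.9 kcal/mol; this step, one of those counted, lies inside that span. On a further step of the class, the class's rule gives that step's reaction energy at ωB97M-V/def2-TZVP as the one at B3LYP-D3(BJ)/def2-SVP less 5.9 kcal/mol, usually to within 1.7 kcal/mol (how far that span reaches from its median); it is the shift's spread that the margin measures: how near either level comes to the true value is another matter. Worked on this step, -50.0 kcal/mol less 5.9 kcal/mol makes -55.9 kcal/mol, where ωB97M-V/def2-TZVP gives -55.3 kcal/mol; the difference, 0.6 kcal/mol, is inside the margin.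

How often such an estimate holds was counted on some computed cases of the class; for further cases it may hold less often.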